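What could the forecaster see? It had the structures, the bonds that change, the level, the medium and the question. It had no number of the calculation. I start from the same place, the reaction as drawn: `COC(OC)[C@@H:9]([CH:3]=[CH2:2])[O:8][C:1](C(F)(F)F)=[NH:7]>>COC(OC)/[CH:9]=[CH:3]\[CH2:2][NH:7][C:1](C(F)(F)F)=[O:8]`.

The step drawn here, read from left to right, is a [3,3]-sigmatropic rearrangement of an allylic imidate to an amide (the Overman type).

I read the left side. C9 carries the acetal group, and it is bonded to O8 and to C3. C3 and C2 form the alkene, with C2 at its end. O8 links C9 to C1. C1 carries the trifluoromethyl group and is double-bonded to N7. Now the right side. N7-C2 forms. O8-C9 breaks. C1-O8 rises to a double bond, and N7-C1 drops to a single bond. C9-C3 rises to a double bond, and C3-C2 drops to a single bond. That settles the bookkeeping, so I move on to the forecaster's reasoning.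

The forecaster reasoned that the step would have a strong driving force. It argued that a carbon-oxygen single bond and a carbon-nitrogen double bond would be traded for a carbon-nitrogen single bond and a much stronger carbonyl. It thought the trifluoromethyl group on C1 would make N7 a weaker nucleophile and would loosen the C1-O8 side, with a modest net effect on the barrier. The forecaster reasoned that the acetal group on C9 would cost a little, and it expected a barrier slightly above that of an imidate lacking that group.

For the lengths, the forecaster expected the breaking of O8-C9 to be somewhat more advanced than the formation of N7-C2. It reasoned that the electron-poor imidate would weaken the allylic carbon-oxygen bond, and that the nitrogen would have to reach across to a terminal alkene carbon. It expected the forming bond to be the longer of the two. Both bonds should be partly made and broken to comparable degrees, so the forecaster concluded that the transition state would sit central.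

Now the calculation. The saddle point has a single imaginary frequency of 422i cm-1, and the path has a single stage. Its reacting atoms form a ring of six atoms, in a chair.

Next I want the energies, and I fix the convention: unless something else is named, barriers are counted from the reactant at its lowest located minimum and given in electronic energy, in the gas phase, at ωB97M-V/def2-TZVP//B3LYP-D3(BJ)/def2-SVP. Between the two ends of the step the calculation has a reaction energy of -21.0 kcal/mol at ωB97M-V/def2-TZVP//B3LYP-D3(BJ)/def2-SVP in the gas phase, in electronic energy, between the reactant and the product, each at its lowest located minimum. Does the medium move the climb? At B3LYP-D3(BJ)/def2-SVP, in electronic energy, the SMD (solvation model based on density) continuum model of toluene in place of the gas phase moves the barrier, counted from the reactant at its lowest located minimum, by 0.9 kcal/mol: the two values count as about the same. At B3LYP-D3(BJ)/def2-SVP, in electronic energy, the SMD (solvation model based on density) continuum model of acetonitrile in place of the gas phase moves the barrier, counted from the reactant at its lowest located minimum, by 0.6 kcal/mol: the two values count as about the same. Now the height itself. Level after level on the same structures (the saddle point and the minima on both sides, from B3LYP-D3(BJ)/def2-SVP), the barrier in electronic energy above the reactant at its lowest located minimum in the gas phase reads 27.7 kcal/mol at B3LYP-D3(BJ)/def2-SVP, 28.8 kcal/mol at B3LYP/6-31G(d), 33.2 kcal/mol at M06-2X/6-311+G(d,p), 34.4 kcal/mol at ωB97X-D/def2-SVP and 32.9 kcal/mol at ωB97M-V/def2-TZVP. The blind forecast of 28.0 kcal/mol for the barrier in electronic energy above the reactant at its lowest located minimum at ωB97M-V/def2-TZVP//B3LYP-D3(BJ)/def2-SVP in the gas phase lies 4.9 kcal/mol under the calculated value.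

I take the forming bond now. The path ends with N7-C2 measuring 1.44 Å at the product end of the path. The saddle point holds N7-C2 measuring 2.19 Å at the transition state. The forecast of 2.15 Å for N7-C2 is 0.04 Å shorter than the calculated value and counts as a hit.

I turn to the breaking bond. The path starts with O8-C9 measuring 1.46 Å at the reactant end of the path. The saddle point holds O8-C9 measuring 1.94 Å at the transition state. The forecast of 1.98 Å for O8-C9 is 0.04 Å longer than the calculated value and counts as a hit.

Lengths alone leave one question open, so I need a second scale: by bond order is meant the Wiberg bond order in the IAO basis, by charge the IAO charge, at B3LYP-D3(BJ)/def2-SVP. At the saddle point the calculation has N7-C2 with a bond order of 0.30 at the transition state and O8-C9 with a bond order of 0.40. The imidate part of the ring has C1-O8 with a bond order of 1.36 and N7-C1 with a bond order of 1.58. The three-carbon part has C9-C3 with a bond order of 1.36 and C3-C2 with a bond order of 1.53.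

The charges come next. I set a charge of -0.35 e on O8 at the reactant end of the path beside a charge of -0.44 e on O8 at the transition state. I set a charge of -0.27 e on C2 at the reactant end of the path beside a charge of -0.14 e on C2 at the transition state.

Where on the path does the saddle point stand? N7-C2 has covered 30% of the way to its product bond order, and O8-C9 has covered 55% of the way to its product bond order. The two forming and breaking bonds have made 43% of their change in bond order on average. I also note a synchronicity of 0.71 at the transition state. At the transition state, O8-C9 is further along than N7-C2. The blind forecast that the transition state would be central holds: the saddle point is central.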